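What does "the barrier" of this step mean, when several different numbers get quoted for one and the same saddle point?

Let us begin with the drawing, before any energy: `Brc1ccc([C:7]#[CH:8])cc1.C[B:6](C)[Cl:1]>>C[B:6](C)/[CH:8]=[C:7](/c1ccc(Br)cc1)[Cl:1]`. On one side stands an alkyne. C7 carries the para-bromophenyl ring, and C8 is the terminal carbon with its one hydrogen. On the other side, B6 carries two methyl groups and Cl1. As drawn, from left to right, this step is a haloboration of an alkyne, boron and the halogen adding to one side over four centres. Reading the two sides against each other, C8-B6 forms, C7-Cl1 forms and B6-Cl1 breaks.

From these structures alone, a forecaster tried to say how hard the step should be. The forecaster reasoned that the two methyl groups would lessen the Lewis acidity of boron. It expected a moderate electrophile, and that should push the barrier up. The forecaster pictured the forming and breaking bonds in one small ring, and it thought that geometry would add to the cost. For the overall energy, the forecaster reasoned that a boron-chlorine bond and a carbon-carbon pi bond would be lost. It expected a carbon-boron bond and a carbon-chlorine bond to repay them with a favourable balance. It also expected some conjugation in the product.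

To settle on one number, we first need a convention. Unless something else is named, an energy here is an electronic energy at ωB97M-V/def2-TZVP on geometries from B3LYP-D3(BJ)/def2-SVP in the gas phase, and a barrier is counted from the separated molecules. The calculation arrives at a barrier in electronic energy above the separated molecules at ωB97M-V/def2-TZVP//B3LYP-D3(BJ)/def2-SVP in the gas phase that comes to 15.6 kcal/mol. The blind forecast of 20.0 kcal/mol for the barrier in electronic energy above the separated molecules at ωB97M-V/def2-TZVP//B3LYP-D3(BJ)/def2-SVP in the gas phase was 4.4 kcal/mol too high.

Your second number starts elsewhere. That zero brings a barrier in electronic energy above the complex of the two partners at ωB97M-V/def2-TZVP//B3LYP-D3(BJ)/def2-SVP in the gas phase that comes to 20.2 kcal/mol. The two zeros also stand apart at the level that made the geometries. There, counted from the complex of the two partners the barrier in electronic energy at B3LYP-D3(BJ)/def2-SVP in the gas phase is 5.9 kcal/mol higher than counted from the separated molecules. The depth of the complex is no sharp number here: in a double-zeta basis close partners borrow each other's basis functions, and that lowers both the complex and the transition state by a few kcal/mol against the separated molecules.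

Now keep the structures as they are and change only the method. Keeping the structures of the saddle point and of the minima on both sides as B3LYP-D3(BJ)/def2-SVP gave them, the barrier in electronic energy above the separated molecules in the gas phase is 11.1 kcal/mol at B3LYP-D3(BJ)/def2-SVP, 16.9 kcal/mol at B3LYP/6-31G(d), 9.8 kcal/mol at B3LYP-D3(BJ)/6-31G(d) and 15.6 kcal/mol at ωB97M-V/def2-TZVP. Set against the geometry's own level, in electronic energy in the gas phase, the change from B3LYP-D3(BJ)/def2-SVP to B3LYP/6-31G(d)//B3LYP-D3(BJ)/def2-SVP raises the barrier, counted from the separated molecules, by 5.8 kcal/mol. In a second comparison, in electronic energy in the gas phase, the change from B3LYP-D3(BJ)/def2-SVP to B3LYP-D3(BJ)/6-31G(d)//B3LYP-D3(BJ)/def2-SVP lowers the barrier, counted from the separated molecules, by 1.3 kcal/mol.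

Last comes the surrounding medium. Going from the gas phase to a conductor-like polarizable continuum model of acetonitrile at B3LYP-D3(BJ)/def2-SVP, in electronic energy, lowers the barrier, counted from the separated molecules, by 2.3 kcal/mol, and going from the gas phase to the SMD (solvation model based on density) continuum model of acetonitrile at B3LYP-D3(BJ)/def2-SVP, in electronic energy, lowers the barrier, counted from the separated molecules, by 2.4 kcal/mol. For the second solvent, going from the gas phase to a conductor-like polarizable continuum model of toluene at B3LYP-D3(BJ)/def2-SVP, in electronic energy, lowers the barrier, counted from the separated molecules, by 1.1 kcal/mol, and going from the gas phase to the SMD (solvation model based on density) continuum model of toluene at B3LYP-D3(BJ)/def2-SVP, in electronic energy, lowers the barrier, counted from the separated molecules, by 1.2 kcal/mol.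

That leaves the place where the step leads. The step shows a reaction energy in electronic energy between the separate, relaxed molecules of the two sides at ωB97M-V/def2-TZVP//B3LYP-D3(BJ)/def2-SVP in the gas phase that comes to -11.2 kcal/mol. The blind forecast of -17.0 kcal/mol for the reaction energy in electronic energy between the separate, relaxed molecules of the two sides at ωB97M-V/def2-TZVP//B3LYP-D3(BJ)/def2-SVP in the gas phase was 5.8 kcal/mol too low. The path has a reaction energy in electronic energy between the minima at the two ends of the path at ωB97M-V/def2-TZVP//B3LYP-D3(BJ)/def2-SVP in the gas phase that comes to -6.6 kcal/mol. The geometry's own level records a reaction energy in electronic energy between the minima at the two ends of the path at B3LYP-D3(BJ)/def2-SVP in the gas phase that comes to -8.8 kcal/mol.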